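Which bonds change in this step, and how does its barrier depend on the kind of calculation behind it?

Let us begin with the groups around the reacting atoms, as they stand in the drawing: `C[C:2](=[O:1])[C@@H:7](CC#N)[Si:6](C)(C)C>>C/[C:2]([O:1][Si:6](C)(C)C)=[CH:7]/CC#N`. As drawn, from left to right, this step is a 1,3-shift of a silyl group from carbon to oxygen.

On the left, C2 is the carbon of a ketone: it carries a methyl group, a double bond to O1 and a single bond to C7. Its neighbour C7 carries four different groups: C2, one hydrogen, a cyanomethyl group and Si6. C7 is therefore a stereocentre, drawn with one defined configuration. Si6 is the silicon of a trimethylsilyl group, bonded to three methyl groups and to C7. Si6, C7, C2 and O1 form an open chain in that order, with Si6 and O1 at its two ends and no bond between them in the reactant. The cyano group stands one methylene away from C7, and neither it nor that methylene has a bond that changes.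

Both molecules are neutral, and they are isomers. Four bonds change in this one step. Si6-O1 forms. Si6-C7 breaks. C7-C2 rises to a double bond. C2-O1 drops to a single bond. The product is a silyl enol ether: O1 now bears the trimethylsilyl group, and C2 and C7 share the new double bond. As drawn, the methyl group on C2 and the cyanomethyl group on C7 stand trans across it, and C7 is a stereocentre no longer.

On geometries from B3LYP-D3(BJ)/def2-SVP throughout: electronic energies in the gas phase, with barriers from the reactant at its lowest located minimum. Between B3LYP/def2-SVP and B3LYP-D3(BJ)/def2-SVP this step's barrier moves by +1.7 kcal/mol: from 37.0 kcal/mol to 38.7 kcal/mol. Eight of ten of the 118 steps of its class computed alike show a move between -0.1 kcal/mol and +1.7 kcal/mol, with a median of +1.0 kcal/mol: this step lies at the upper edge of that span. A next step of this class computed alike: its barrier at B3LYP/def2-SVP plus the class's median, give or take 1.1 kcal/mol, is what to expect at B3LYP-D3(BJ)/def2-SVP: it held in eight of ten or more of these steps. On this step itself 37.0 kcal/mol with the median added gives 38.0 kcal/mol, 0.7 kcal/mol from the 38.7 kcal/mol at B3LYP-D3(BJ)/def2-SVP: within that allowance; without the median added the miss is 1.7 kcal/mol; this step is itself among the 118 steps counted.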